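`C[C:5]1=[C:1](c2ccccn2)[CH2:8]S[CH2:6]1`

Right, let us look at the ring on the board. We have a five-membered ring with one sulfur in it. C5 carries a methyl group, C1 beside it carries a pyridine ring, and a double bond joins these two carbons. C8 is bonded to C1 and C6 to C5; both are methylene carbons bonded to the sulfur, with H8 on C8 and H6 on C6. The reaction as drawn is `C[C:5]1=[C:1](c2ccccn2)[CH2:8]S[CH2:6]1>>C[c:5]1[c:1](-c2ccccn2)[cH:8]s[cH:6]1.[H][H]`. Two bonds break, H8-C8 and C6-H6, and one forms, H8-H6. The step drawn here, read from left to right, is a loss of dihydrogen from a five-membered ring (a 1,4-elimination across the ring).

How high is the saddle point between these two ends? And when we say "the barrier", which number do we mean? The level is ωB97M-V/def2-TZVP//B3LYP-D3(BJ)/def2-SVP in the gas phase, the energies are given in electronic energy and a barrier is counted from the reactant at its lowest located minimum, unless something else is named. For our step the calculation finds a barrier of 62.1 kcal/mol in electronic energy above the reactant at its lowest located minimum at ωB97M-V/def2-TZVP//B3LYP-D3(BJ)/def2-SVP in the gas phase.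

Now the kind of energy, one move at a time, starting from the bare electronic energy we have just written down. Bringing in the zero point, we arrive at a barrier of 57.4 kcal/mol in electronic energy with zero-point energy above the reactant at its lowest located minimum at ωB97M-V/def2-TZVP//B3LYP-D3(BJ)/def2-SVP in the gas phase. As an enthalpy, the step has a barrier of 56.9 kcal/mol in enthalpy above the reactant at its lowest located minimum at ωB97M-V/def2-TZVP//B3LYP-D3(BJ)/def2-SVP in the gas phase. The free energy of activation is the difference in free energy between the saddle point and the reactant, the quantity that enters the rate constant in transition state theory. In the harmonic treatment, we write a barrier of 58.5 kcal/mol in free energy (harmonic, 1 atm) above the reactant at its lowest located minimum at ωB97M-V/def2-TZVP//B3LYP-D3(BJ)/def2-SVP in the gas phase. A change of standard state leaves us with a barrier of 58.5 kcal/mol in free energy (harmonic, 1 M) above the reactant at its lowest located minimum at ωB97M-V/def2-TZVP//B3LYP-D3(BJ)/def2-SVP in the gas phase. Treating the low modes after Grimme, we have a barrier of 58.1 kcal/mol in free energy (low modes after Grimme, 1 atm) above the reactant at its lowest located minimum at ωB97M-V/def2-TZVP//B3LYP-D3(BJ)/def2-SVP in the gas phase. With the standard state changed once again, the board carries a barrier of 58.1 kcal/mol in free energy (low modes after Grimme, 1 M) above the reactant at its lowest located minimum at ωB97M-V/def2-TZVP//B3LYP-D3(BJ)/def2-SVP in the gas phase.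

Next we keep the geometries and change the method. Level after level on the same structures (the saddle point and the minima on both sides, from B3LYP-D3(BJ)/def2-SVP), the barrier in electronic energy above the reactant at its lowest located minimum in the gas phase reads 59.6 kcal/mol at B3LYP-D3(BJ)/def2-SVP, 65.6 kcal/mol at B3LYP/6-31G(d), 63.3 kcal/mol at M06-2X/def2-TZVP and 62.1 kcal/mol at ωB97M-V/def2-TZVP. We can also write two of these as shifts against the level of the geometries. Going from B3LYP-D3(BJ)/def2-SVP to B3LYP/6-31G(d)//B3LYP-D3(BJ)/def2-SVP, in electronic energy in the gas phase, raises the barrier, counted from the reactant at its lowest located minimum, by 6.0 kcal/mol. Likewise, going from B3LYP-D3(BJ)/def2-SVP to M06-2X/def2-TZVP//B3LYP-D3(BJ)/def2-SVP, in electronic energy in the gas phase, raises the barrier, counted from the reactant at its lowest located minimum, by 3.7 kcal/mol.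

Last come the continuum media, one at a time. The barrier, counted from the reactant at its lowest located minimum, moves by 0.3 kcal/mol on the way from the gas phase into a conductor-like polarizable continuum model of acetonitrile, at B3LYP-D3(BJ)/def2-SVP, in electronic energy: the two values count as about the same. Next, the barrier, counted from the reactant at its lowest located minimum, moves by 0.4 kcal/mol on the way from the gas phase into the SMD (solvation model based on density) continuum model of acetonitrile, at B3LYP-D3(BJ)/def2-SVP, in electronic energy: the two values count as about the same. Then, the barrier, counted from the reactant at its lowest located minimum, moves by 0.1 kcal/mol on the way from the gas phase into a conductor-like polarizable continuum model of toluene, at B3LYP-D3(BJ)/def2-SVP, in electronic energy: the two values count as about the same. Finally, the barrier, counted from the reactant at its lowest located minimum, moves by 0.8 kcal/mol on the way from the gas phase into the SMD (solvation model based on density) continuum model of toluene, at B3LYP-D3(BJ)/def2-SVP, in electronic energy: the two values count as about the same.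

Where does the step lead? The step ends with a 15.2 kcal/mol reaction energy in electronic energy between the minima at the two ends of the path at B3LYP-D3(BJ)/def2-SVP in the gas phase. The path closes with a 16.0 kcal/mol reaction energy in electronic energy between the minima at the two ends of the path at ωB97M-V/def2-TZVP//B3LYP-D3(BJ)/def2-SVP in the gas phase.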